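You keep saying "the barrier" for this step, but which number is that, when several can be quoted for one saddle point?

Take the bonds, with the drawing in front of you: `C[C:1]#[N+:8][C-:7](c1cccc(Cl)c1)[CH:5]=[CH2:6]>>C[C:1]1=[N:8][C:7](c2cccc(Cl)c2)=[CH:5][CH2:6]1`. One bond forms, C1-C6, and none breaks. C1 carries the methyl group, and C6 is the methylene end of the vinyl group on C7. C5-C6 drops to a single bond. C7-C5 rises to a double bond. C1-N8 is drawn triple on the left and double on the right. C7 carries the chlorophenyl group on both sides, and the formal charges on N8 and C7 in the reactant are gone in the product.

The step drawn here, read from left to right, is a 1,5-electrocyclisation of a C-vinyl nitrile ylide.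

So what is open? How high does the saddle point stand? From which point is that height counted? How far does the number move when the level of theory changes, or when a solvent model is added?

To answer with an energy, we need a convention, and it is this: unless something else is named, an energy here is an electronic energy at ωB97M-V/def2-TZVP on geometries from B3LYP-D3(BJ)/def2-SVP in the gas phase, and a barrier is counted from the reactant at its lowest located minimum. For this step the calculation finds an 8.9 kcal/mol barrier in electronic energy above the reactant at its lowest located minimum at ωB97M-V/def2-TZVP//B3LYP-D3(BJ)/def2-SVP in the gas phase.

Now the starting point. This step starts from one molecule and has no second partner to count from. The path itself has a minimum at its reactant end, and that minimum is a starting point of its own. Counted from it, the step has an 8.9 kcal/mol barrier in electronic energy above the minimum at the reactant end of the path at ωB97M-V/def2-TZVP//B3LYP-D3(BJ)/def2-SVP in the gas phase.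

Next comes the level of theory, so let us change the energy method and leave the structures alone. With the saddle point and the minima on both sides kept as optimised at B3LYP-D3(BJ)/def2-SVP, the barrier in electronic energy above the reactant at its lowest located minimum in the gas phase comes to 11.5 kcal/mol at B3LYP-D3(BJ)/def2-SVP, 10.9 kcal/mol at B3LYP-D3(BJ)/def2-TZVP, 11.4 kcal/mol at ωB97X-D/def2-SVP and 8.9 kcal/mol at ωB97M-V/def2-TZVP. Two of these can be held directly against the level of the geometries. One comparison concerns the basis set: in electronic energy in the gas phase, the change from B3LYP-D3(BJ)/def2-SVP to B3LYP-D3(BJ)/def2-TZVP//B3LYP-D3(BJ)/def2-SVP moves the barrier, counted from the reactant at its lowest located minimum, by 0.6 kcal/mol, which counts as about the same. The other concerns the functional: in electronic energy in the gas phase, the change from B3LYP-D3(BJ)/def2-SVP to ωB97X-D/def2-SVP//B3LYP-D3(BJ)/def2-SVP moves the barrier, counted from the reactant at its lowest located minimum, by 0.1 kcal/mol, which counts as about the same.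

Solvent models come last, two for each of two solvents. Going from the gas phase to a conductor-like polarizable continuum model of acetonitrile at B3LYP-D3(BJ)/def2-SVP, in electronic energy, moves the barrier, counted from the reactant at its lowest located minimum, by 0.3 kcal/mol, which counts as about the same. Its other model belongs beside it: going from the gas phase to the SMD (solvation model based on density) continuum model of acetonitrile at B3LYP-D3(BJ)/def2-SVP, in electronic energy, moves the barrier, counted from the reactant at its lowest located minimum, by 0.4 kcal/mol, which counts as about the same. Then comes toluene: going from the gas phase to a conductor-like polarizable continuum model of toluene at B3LYP-D3(BJ)/def2-SVP, in electronic energy, moves the barrier, counted from the reactant at its lowest located minimum, by 0.2 kcal/mol, which counts as about the same. And its other model: going from the gas phase to the SMD (solvation model based on density) continuum model of toluene at B3LYP-D3(BJ)/def2-SVP, in electronic energy, moves the barrier, counted from the reactant at its lowest located minimum, by 0.1 kcal/mol, which counts as about the same.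

That leaves where the step leads, the ring `CC1=NC(c2cccc(Cl)c2)=CC1`. The step shows a reaction energy in electronic energy between the minima at the two ends of the path at ωB97M-V/def2-TZVP//B3LYP-D3(BJ)/def2-SVP in the gas phase that comes to -52.1 kcal/mol. The step also shows a reaction energy in electronic energy between the minima at the two ends of the path at B3LYP-D3(BJ)/def2-SVP in the gas phase that comes to -42.9 kcal/mol.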